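`[H]/[N:9]=[C:2](\C)C[CH:6]([C:1]#C)[NH2:8]`

Which bonds change in this step, and how does its barrier in two kinds of calculation stand among the steps of its class? C6 bears an ethynyl group through C1, an amino group through N8, and one hydrogen, while C2 bears a methyl group and a double bond to the imine nitrogen N9, which carries one hydrogen; a single methylene carbon links C2 and C6. The step as drawn is `[H]/[N:9]=[C:2](\C)C[CH:6]([C:1]#C)[NH2:8]>>[H]/[N:8]=[CH:6]/C[C:2](C)([C:1]#C)[NH2:9]`. A class means here the same pattern of bonds that form, break or change their order, between the same elements; its members are steps of two public data sets, computed anew.

The reactant is one open-chain molecule with no ring as drawn, and the product is an isomer of it. Both ends of the three-carbon stretch C2, methylene, C6 take part. The ethynyl group shifts from one end of that stretch to the other: C6-C1 breaks and C2-C1 forms. The hydrogen H8 shifts from one nitrogen to the other: N8-H8 breaks and N9-H8 forms. C6-N8 rises to a double bond, and C2-N9 drops to a single bond. At the saddle point the reacting atoms form a ring of six atoms, running C2, C1, C6, N8, H8, N9. The methyl group stays on C2 and the hydrogen stays on C6, and the triple bond of the ethynyl group is drawn unchanged on both sides. New in the product is a saturated carbon, C2, that bears no hydrogen: it holds the methyl, ethynyl and amino groups and the methylene carbon. C6 is now an imine carbon, and its nitrogen N8 carries one hydrogen.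

The geometries come from B3LYP-D3(BJ)/def2-SVP; the barriers, electronic energies in the gas phase, count from the minimum at the reactant end of the path. 58.3 kcal/mol at B3LYP/def2-SVP, 56.9 kcal/mol at B3LYP-D3(BJ)/def2-SVP: this step's barrier moves by -1.4 kcal/mol between the two. Of its class 42 steps are computed alike: for them that move has a median of -0.8 kcal/mol, and eight of ten lie between -2.1 kcal/mol and +0.1 kcal/mol: this step lies inside that span. The barrier at B3LYP/def2-SVP with the class's median added came within 1.3 kcal/mol of the barrier at B3LYP-D3(BJ)/def2-SVP in eight of ten or more of these steps: allow for as much on a next step of the class. On this step itself 58.3 kcal/mol with the median added gives 57.5 kcal/mol, 0.6 kcal/mol from the 56.9 kcal/mol at B3LYP-D3(BJ)/def2-SVP: within that allowance; with nothing added the two barriers lie 1.4 kcal/mol apart; this step is itself among the 42 steps counted.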